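Which bonds have to be made and broken on the way through `C=C/[CH:2]=[N+:9](\C)[CH2-:5].c1cncc([C:1]#[CH:7])c1>>C=C[C@H:2]1[N:9](C)[CH2:5][CH:7]=[C:1]1c1cccnc1`, and what sits at the reacting atoms? As drawn, from left to right, this step is a 1,3-dipolar cycloaddition of an azomethine ylide to an alkyne. Two bonds form, C2-C1 and C5-C7, and no atom leaves its partner. C2-N9 drops to a single bond, and C1-C7 drops to a double bond. The left side holds two molecules. The core of the azomethine ylide is the chain C2, N9, C5. C2 has one hydrogen and a vinyl group and is double-bonded to N9, which carries a methyl group and the formal positive charge. C5 is a methylene end with the formal negative charge. The alkyne is a pyridine with an ethynyl group: C1 is bonded to a ring carbon, and the terminal carbon C7 has one hydrogen. One further ring carbon stands between the ring carbon bonded to C1 and the ring nitrogen. The product is a single neutral molecule with a five-membered ring running through C2, N9, C5, C7 and C1, and N9 is in it a neutral amine nitrogen. C2 is drawn as a stereocentre, its four different neighbours being hydrogen, the vinyl group, N9 and C1.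

Reaction energies are differences between the separate, relaxed molecules of the two sides; both levels are run on one set of geometries, from B3LYP-D3(BJ)/def2-SVP; the energies are electronic, in the gas phase. This step's reaction energy reads -78.0 kcal/mol at B3LYP-D3(BJ)/def2-SVP and -83.6 kcal/mol at ωB97M-V/def2-TZVP: the reaction energy shifts by -5.6 kcal/mol. For this class (482 counted steps), the same change of level shifts the reaction energy by -3.8 kcal/mol in the median, by -5.5 kcal/mol to -1.4 kcal/mol in eight of ten; among those counted, this step lies under that span. Given a further step of the class, the estimate of the reaction energy at ωB97M-V/def2-TZVP is the value at B3LYP-D3(BJ)/def2-SVP less 3.8 kcal/mol, give or take 2.4 kcal/mol, that span's farthest reach from its median; the margin tells how well the one level can stand in for the other in this class, not how accurate either is. Worked on this step, -78.0 kcal/mol less 3.8 kcal/mol makes -81.8 kcal/mol; the value computed at ωB97M-V/def2-TZVP is -83.6 kcal/mol, a gap of 1.8 kcal/mol, inside the margin; a step beyond the span's end nearer the median can still lie inside the margin, which is the span's longer side.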